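In `Nc1c[n:1][cH:2]o1` the migrating hydrogen H2 sits on C2, the ring carbon flanked by the ring nitrogen N1 on one side and the ring oxygen on the other. The amino group hangs on the ring carbon next to that oxygen and is bonded to none of the reacting atoms. To reach `Nc1c[nH:1][c-:2][o+]1`, C2-H2 breaks and N1-H2 forms. N1 and C2 are directly bonded, so the hydrogen moves between neighbours and the reacting atoms close a ring of three atoms at the saddle point. As drawn, the product carries a formal negative charge on C2 and a formal positive charge on the ring oxygen.

From the structures alone, the forecaster reasoned as follows. A hydrogen bridging two adjacent atoms should hold both partial bonds bent away from their natural directions, and shifts of this kind should carry a large intrinsic barrier. The nitrogen analogue of the ring was taken as a reference point, and the barrier here was placed somewhat above it, on the argument that the product carbon is supported well only by the nitrogen and weakly by the oxygen. The amino group was judged too remote to alter the picture. For the geometry, the forecaster expected a stretched bond to carbon and an already rather short bond to nitrogen. In terms of bond order, the breaking bond was expected to have lost more of its character than the forming bond had gained.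

How does the bridge look at B3LYP-D3(BJ)/def2-SVP in the gas phase? The optimised saddle point shows N1-H2 at 1.25 Å and C2-H2 at 1.33 Å at the transition state. On the forming bond, the forecast of 1.30 Å for N1-H2 came out 0.05 Å too long, which counts as a hit. On the breaking bond, the forecast of 1.40 Å for C2-H2 came out 0.07 Å too long, which counts as a hit. How much of each bond remains is answered by the bond orders: the Wiberg bond order (IAO basis) of N1-H2 at the transition state, 0.43, and that of C2-H2, 0.44, are about the same. On which bond has progressed further, the blind forecast that C2-H2 would be further along than N1-H2 at the transition state does not hold: at the transition state C2-H2 and N1-H2 are about equally far along. Does the hydrogen travel with or without its electrons? The charges give an IAO charge of 0.16 e on H2 at the reactant end of the path and an IAO charge of 0.27 e on H2 at the transition state. What remains is the cost of the passage, for which this level gives a barrier of 70.5 kcal/mol in electronic energy above the minimum at the reactant end of the path. The step ends with a reaction energy of 29.9 kcal/mol in electronic energy. On the height of the climb, the forecast of 52.0 kcal/mol for the barrier in electronic energy came out 18.5 kcal/mol too low.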